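Start with the groups on the reacting atoms, as you can read them off this drawing: `CC(=O)/[CH:7]=[N+:4](\C)[CH2-:2].N#C/[CH:1]=[CH:6]/C#N>>CC(=O)[C@@H:7]1[N:4](C)[CH2:2][C@H:6](C#N)[C@H:1]1C#N`. As drawn, from left to right, this step is a 1,3-dipolar cycloaddition of an azomethine ylide to an alkene.

What are the molecules? On the left stand the ylide `[CH2-:2]/[N+:4](C)=[CH:7]/C(C)=O` and the alkene `N#C/[CH:1]=[CH:6]/C#N`; on the right stands the single product `CC(=O)[C@H:7]1[C@H:1](C#N)[C@@H:6](C#N)[CH2:2][N:4]1C`. What sits at the ends of the ylide? C7 carries an acetyl group and one hydrogen, while C2 is a methylene end with the formal negative charge. Between these two ends, N4 has the formal positive charge and a methyl group. And the alkene? C1 and C6 each carry one cyano group and one hydrogen, and the two cyano groups are drawn trans across the double bond.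

Which bonds are new on the right? C7-C1 forms, and C2-C6 forms. What is gone? C1-C6 drops to a single bond, and the carbon-nitrogen double bond of the ylide is drawn single in the product. You will find no bond that breaks outright, and both formal charges are gone. The product holds a five-membered ring with one nitrogen atom. Look at the stereo marks too: C7, C1 and C6 are each drawn as a stereocentre.

In this class two molecules become one; the level is B3LYP-D3(BJ)/def2-SVP in the gas phase, for geometries and harmonic frequencies too; the two reaction energies told here are taken between the separate, relaxed molecules of the two sides, as the product side's energy less the reactant side's; each species counts as an ideal gas at 1 atm, 298.15 K. This step has an electronic reaction energy of -50.7 kcal/mol; in free energy it stands at -33.3 kcal/mol: a correction of +17.4 kcal/mol. The entropy term alone comes to +13.9 kcal/mol: the product is one molecule where two moved and turned freely, and that motion is now vibration; zero-point energy and thermal enthalpy make up the other +3.5 kcal/mol of the correction. Over all 22,021 computed steps in which two molecules become one, whatever their class, none larger than 28 non-hydrogen atoms, the median correction is +18.1 kcal/mol, four in five from +16.1 kcal/mol to +19.7 kcal/mol; for a similar step of a class not counted here: add 18.1 kcal/mol to its electronic reaction energy; margin 2.0 kcal/mol. The margin is too narrow for some kinds of joining, though, whose correction is only about 15 kcal/mol. The 449 steps counted for this class have their median correction at +18.7 kcal/mol, and four in five of the corrections lie between +17.6 kcal/mol and +19.7 kcal/mol; this step's own correction lies under that range. The reaction energy in free energy of a further step of this class is estimated by its electronic reaction energy plus 18.7 kcal/mol, the margin being 1.1 kcal/mol (how far that range reaches from its median); such a margin covers the correction alone and says nothing of how accurate either reaction energy is. On this step, by the count of molecules alone, -50.7 kcal/mol plus 18.1 kcal/mol gives -32.6 kcal/mol, 0.7 kcal/mol from the computed -33.3 kcal/mol: inside the count's margin of 2.0 kcal/mol. The class's rule, worked likewise: -50.7 kcal/mol plus 18.7 kcal/mol gives -32.0 kcal/mol, 1.3 kcal/mol from the computed -33.3 kcal/mol, outside the class's margin of 1.1 kcal/mol; of the two the rule by the count of molecules lands nearer. On the same geometries the more reliable ωB97M-V/def2-TZVP gives this step an electronic reaction energy of -60.2 kcal/mol.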